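On seeing `COC(=O)[N-:9][N+:6](C)=[CH2:7].CC(=O)N[CH:1]=[CH2:3]>>COC(=O)[N:9]1[N:6](C)[CH2:7][C@@H:1](NC(C)=O)[CH2:3]1`, the forecaster thought the pairing of the two ends looked mismatched. The step drawn here, read from left to right, is a 1,3-dipolar cycloaddition of an azomethine imine to an alkene. I name the players now: partner A is `[CH2:7]=[N+:6](C)[N-:9]C(=O)OC`, which bears N6, C7 and N9, and partner B is `[CH2:3]=[CH:1]NC(C)=O`, which bears C1 and C3.

I read the drawing and commit to it. C7-C1 forms. N9-C3 forms. C7-N6 drops to a single bond, and so does C1-C3. The product holds a five-membered ring. Its ring atoms are N9, N6, C7, C1 and C3. The acetamido group stays on C1, the carbamate group stays on N9, and N6 keeps its methyl group. I keep these labels in front of me.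

Now I follow the forecaster through its reasoning. The forecaster reasoned that the acetamido nitrogen would push electron density onto C3. C3 would then prefer the electrophilic iminium carbon C7. C3 would instead be paired with the nucleophilic N9, and C1 would be a poor partner for C7. The forecaster concluded that the dominant frontier interaction was mismatched. It expected a barrier above that of a well-matched azomethine imine cycloaddition. The forecaster judged the carbon end of the dipole to be the more reactive end. C7-C1 should therefore be the shorter forming bond, and N9-C3 should be the longer one. The forecaster pictured a ring partly built and a delocalised dipole partly lost. The transition state should then be central.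

I stop there. From this point each claim comes from the calculation, and I will check each item at its own number. The level is M06-2X/def2-TZVP//B3LYP-D3(BJ)/def2-SVP in the gas phase, the energies are given in electronic energy and a barrier is counted from the complex of the two partners, unless something else is named. The transition state computed for this step is the exo one.

Orbital levels come before the climb. Partner A has the HOMO of partner A at -6.2 eV at B3LYP-D3(BJ)/def2-SVP and the LUMO of partner A at -1.4 eV at B3LYP-D3(BJ)/def2-SVP. Partner B has the HOMO of partner B at -6.3 eV at B3LYP-D3(BJ)/def2-SVP and the LUMO of partner B at -0.3 eV at B3LYP-D3(BJ)/def2-SVP. I set the two pairings side by side. The gap from the HOMO of partner B to the LUMO of partner A at B3LYP-D3(BJ)/def2-SVP, 4.9 eV, is smaller than the gap from the HOMO of partner A to the LUMO of partner B at B3LYP-D3(BJ)/def2-SVP, 5.9 eV.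

How high is the climb? One set of structures, the saddle point and the minima on both sides as optimised at B3LYP-D3(BJ)/def2-SVP, gives a barrier in electronic energy above the complex of the two partners in the gas phase of 20.3 kcal/mol at B3LYP-D3(BJ)/def2-SVP, 19.7 kcal/mol at B3LYP-D3(BJ)/6-31G(d), 18.2 kcal/mol at PBE0-D3(BJ)/def2-SVP, 21.4 kcal/mol at ωB97M-V/def2-TZVP and 22.0 kcal/mol at M06-2X/def2-TZVP. The blind forecast of 16.0 kcal/mol for the barrier in electronic energy above the complex of the two partners at M06-2X/def2-TZVP//B3LYP-D3(BJ)/def2-SVP in the gas phase proved 6.0 kcal/mol too low.

Now the whole step. It comes to a -32.6 kcal/mol reaction energy between the minima at the two ends of the path, in electronic energy at M06-2X/def2-TZVP//B3LYP-D3(BJ)/def2-SVP in the gas phase. I write that down and turn to geometry.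

How long are the forming bonds at the saddle point? The optimised structure has C7-C1 at 2.17 Å at the transition state. The forecast of 2.20 Å for C7-C1 proved 0.03 Å too long, which counts as a hit. The other new bond stands as N9-C3 at 2.20 Å. The forecast of 2.42 Å for N9-C3 proved 0.22 Å too long. For scale I set down C7-C1 at 1.52 Å at the product end of the path and N9-C3 at 1.46 Å.

How far have the bonds come? By bond order is meant the Wiberg bond order in the IAO basis, by charge the IAO charge, at B3LYP-D3(BJ)/def2-SVP. The two new bonds show a bond order of 0.39 for C7-C1 at the transition state and a bond order of 0.33 for N9-C3. The two bonds drawn double in the partners show a bond order of 1.35 for C7-N6 and a bond order of 1.48 for C1-C3. The partners themselves carry a net charge of 0.01 e on partner A at the transition state and a net charge of -0.01 e on partner B at the transition state. I check the shape of the path: along the path the bonds change in one stage. In terms of progress, C7-C1 has made 40% of its change in bond order at the transition state, and N9-C3 has made 34% of its change in bond order. On average the two forming bonds stand at 37% of their change in bond order. Alongside it stands a synchronicity of 0.92 at the transition state. The blind forecast that the transition state would be central does not hold: the transition state is early.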